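`C=[C:3](C)[CH2:4][NH:1][CH:9]=O`

Four atoms carry everything at the saddle point: N1, C4, C3 and C9, the reacting atoms closed into a ring of four. Let me place them in the starting molecule, `C=[C:3](C)[CH2:4][NH:1][CH:9]=O`. N1 sits in the middle of the chain. On one side it holds the methylene carbon C4, on the other the formyl carbon C9. C4 is bonded on to C3, the alkene carbon that also bears the methyl group.

Now the products, `[NH:1]=[CH2:4]` and `C=[C:3](C)[CH:9]=O`. The formyl carbon ends up on C3. So C3-C9 forms. C3 gives up its methylene neighbour, so C4-C3 breaks. The nitrogen gives up the formyl group, so N1-C9 breaks. What remains of the chain is just C4 and N1, and C4-N1 rises to a double bond. One molecule goes in, two come out. The terminal alkene and the carbonyl oxygen are drawn the same on both sides. I leave them alone.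

That settles the bookkeeping. The open questions are about energy. How high is the saddle point above the reactant minimum? How much does the answer depend on the level that is asked? And where do the products lie?

I need a convention before any number: the level is B3LYP-D3(BJ)/def2-SVP in the gas phase and the energies are given in electronic energy, unless something else is named; a barrier is counted from the minimum at the reactant end of the path. The geometries of the saddle point and of the minima on both sides come from that level, and the other levels are single points on them.

I start with the geometry's own level, where the calculation finds a barrier in electronic energy above the minimum at the reactant end of the path at B3LYP-D3(BJ)/def2-SVP in the gas phase that comes to 96.3 kcal/mol. For the products I get a reaction energy in electronic energy between the minima at the two ends of the path at B3LYP-D3(BJ)/def2-SVP in the gas phase that comes to 34.3 kcal/mol.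

Next I keep the basis set and take away the dispersion term. This gives a barrier in electronic energy above the minimum at the reactant end of the path at B3LYP/def2-SVP//B3LYP-D3(BJ)/def2-SVP in the gas phase that comes to 97.4 kcal/mol. As for the difference, set against B3LYP-D3(BJ)/def2-SVP, B3LYP/def2-SVP//B3LYP-D3(BJ)/def2-SVP raises the barrier, counted from the minimum at the reactant end of the path, by 1.1 kcal/mol, both in electronic energy in the gas phase. The products then come with a reaction energy in electronic energy between the minima at the two ends of the path at B3LYP/def2-SVP//B3LYP-D3(BJ)/def2-SVP in the gas phase that comes to 32.6 kcal/mol.

Then the remaining level. Here the step has a barrier in electronic energy above the minimum at the reactant end of the path at ωB97M-V/def2-TZVP//B3LYP-D3(BJ)/def2-SVP in the gas phase that comes to 98.3 kcal/mol. The products stand at a reaction energy in electronic energy between the minima at the two ends of the path at ωB97M-V/def2-TZVP//B3LYP-D3(BJ)/def2-SVP in the gas phase that comes to 32.9 kcal/mol. For the barrier, set against B3LYP-D3(BJ)/def2-SVP, ωB97M-V/def2-TZVP//B3LYP-D3(BJ)/def2-SVP raises the barrier, counted from the minimum at the reactant end of the path, by 1.9 kcal/mol, both in electronic energy in the gas phase.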